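How far does the barrier of this step differ between two kinds of calculation, does the step go with its class, and what allowance does that leave for a next step of the class? In `O=[C:1]=[CH:9]F.C1C[CH:5]=[CH:6]1>>O=[C:1]1[C@@H:9](F)[C@H:5]2CC[C@@H:6]12`, fluorine and hydrogen sit on C9, the end carbon of the ketene, next to C1, which carries the oxygen; C5 and C6 each bear one hydrogen and a ring methylene group. The step drawn here, read from left to right, is a [2+2] cycloaddition of a ketene with an alkene to a cyclobutanone. The partner `[CH:5]1=[CH:6]CC1` is a four-membered carbon ring with one double bond. C9-C5 forms and C1-C6 forms. C9-C1 drops to a single bond, and C6-C5 drops to a single bond. The product `O=[C:1]1[C@@H:9](F)[C@H:5]2CC[C@@H:6]12` holds two four-membered rings fused at one bond. C9 now bears fluorine, hydrogen, C1 and C5. Geometries from B3LYP-D3(BJ)/def2-SVP; on them electronic energies in the gas phase, barriers from the separated molecules. At B3LYP/def2-SVP this step's barrier is 7.8 kcal/mol, at B3LYP-D3(BJ)/def2-SVP 2.4 kcal/mol: a move by -5.4 kcal/mol. The 76 steps of its class computed alike show -6.1 kcal/mol in the median for that change, eight of ten between -7.0 kcal/mol and -5.2 kcal/mol: this step lies inside that span. In eight of ten or more of these steps the class's median, added to the barrier at B3LYP/def2-SVP, gave the barrier at B3LYP-D3(BJ)/def2-SVP to within 0.9 kcal/mol: on a next step of the class computed alike allow for that much. With nothing added this step's barrier at B3LYP/def2-SVP lies 5.4 kcal/mol from the one at B3LYP-D3(BJ)/def2-SVP; the class's median brings it to 1.7 kcal/mol, which is 0.7 kcal/mol off: within the allowance. This step is one of the 76 steps counted.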